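Two bonds have to be made and one broken in `Fc1ccc([C:1]#[CH:5])cc1.C[BH:7]C>>C[B:7](C)[C:1](c1ccc(F)cc1)=[CH2:5]`: C1-B7 and C5-H7 form, and B7-H7 breaks. As drawn, from left to right, this step is a hydroboration of an alkyne by a free monomeric borane, boron and hydrogen adding to one side over four centres. The alkyne `[CH:5]#[C:1]c1ccc(F)cc1` has its carbon-carbon triple bond between C1 and C5, at the end of the chain. C5 is the terminal carbon and bears one hydrogen. C1 is the internal carbon and bears a phenyl ring, which carries a fluorine atom para to C1. The borane `C[BH:7]C` has three bonds at B7: two to methyl groups and one to H7, the hydrogen that moves to carbon. The four atoms in play are therefore C1, C5, B7 and H7. In the product `[CH2:5]=[C:1]([B:7](C)C)c1ccc(F)cc1`, the bond between C1 and C5 is a double bond. C1 now bears the ring and the dimethylboryl group, and C5 is a methylene end that holds the former H7 beside its own hydrogen. Barriers from the separated molecules, in electronic energy, in the gas phase, on geometries optimised at B3LYP-D3(BJ)/def2-SVP. The barrier of this step: 2.5 kcal/mol at B3LYP-D3(BJ)/def2-SVP; 3.7 kcal/mol at ωB97M-V/def2-TZVP; the move, +1.2 kcal/mol. Eight of ten of the 67 steps of its class computed alike show a move between +1.0 kcal/mol and +2.9 kcal/mol, with a median of +1.5 kcal/mol: this step lies inside that span. The barrier at B3LYP-D3(BJ)/def2-SVP with the class's median added came within 1.4 kcal/mol of the barrier at ωB97M-V/def2-TZVP in eight of ten or more of these steps: allow for as much on a next step of the class. Two distances for this step: 1.2 kcal/mol between its barriers at B3LYP-D3(BJ)/def2-SVP and at ωB97M-V/def2-TZVP as they stand, 0.3 kcal/mol once the median is added (4.0 kcal/mol): the latter is within the allowance. This step is itself among the 67 steps counted.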